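Exam question: what does the step `COc1ccc([C:6](=O)[O:2]/[CH:9]=[CH:1]\[CH:4]=[N:5]\C)cc1>>COc1ccc([C:6](=O)[N:5](C)/[CH:4]=[CH:1]\[CH:9]=[O:2])cc1` do to its bonds, and how high is its barrier?

Start at C6, the carbonyl carbon of an ester. It carries a phenyl ring with a methoxy group in the para position, and its single-bonded oxygen is O2. O2 sits on C9, a carbon that bears one hydrogen and is double-bonded to C1. C1 also bears one hydrogen and is joined by a single bond to C4, and C4 is double-bonded to N5, an imine nitrogen with a methyl group on it. As drawn, O2 and C4 stand on the same side of the C9-C1 double bond. Counted along the chain, C6, O2, C9, C1, C4 and N5 make six atoms, with the acyl carbon at one end and the imine nitrogen at the other. No atom bears a formal charge on either side of the arrow.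

Now the other side of the arrow. In the product, C6 is bonded to N5 and is the carbonyl carbon of an amide: N5 carries the aroyl group, the methyl group and C4. C4 and C1 are joined by a carbon-carbon double bond, and C9 with O2 is an aldehyde group at the end of the chain. The aryl ring, the methoxy group and the carbonyl oxygen on C6 come through unchanged. The aroyl group has moved from the oxygen end of the chain to the nitrogen end. N5-C6 forms and O2-C6 breaks. The four bonds of the chain change order in the same step: C4-C1 rises to a double bond, C9-O2 rises to a double bond, N5-C4 drops to a single bond and C1-C9 drops to a single bond.

What remains is the height of the saddle point between these two structures. Energies are electronic, at B3LYP-D3(BJ)/def2-SVP; the barrier is counted from the minimum at the reactant end of the path; each number in a solvent rests on single points at the gas-phase geometries and is set against the gas phase; 0.5 kcal/mol or less counts as about the same. For the passage of C6 from O2 to N5, the calculation gives a barrier of 9.1 kcal/mol in the gas phase. The conductor-like model lowers the barrier by 2.3 kcal/mol in acetonitrile and lowers it by 1.2 kcal/mol in toluene. SMD lowers the barrier by 2.1 kcal/mol in acetonitrile and lowers it by 1.1 kcal/mol in toluene. The conductor-like model and SMD lie within 0.5 kcal/mol of each other in the barrier, for each solvent. The charges are IAO charges. The labelled atoms are the carbonyl carbon C6, its old partner O2, its new partner N5 and the chain carbons C9, C1 and C4; at them N5-C6 forms, O2-C6 breaks, C4-C1 and C9-O2 rise to double bonds, and N5-C4 and C1-C9 drop to single bonds. Signs aside, the labelled atoms bear about as much charge at the transition state as at the reactant end of the path. Take 100 steps computed alike whose labelled atoms bear about as much charge, signs aside, at the transition state: acetonitrile in the conductor-like model lowers the barrier in 46 of them, leaves it about the same in 36 and raises it in 18; this step is among the 46 with the lower barrier; in SMD acetonitrile lowers this step's barrier.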